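Start with me at the reactant end of the path, where every bond still stands as drawn. Here is the reaction on the board: `[CH:5]#[N+:8][NH-:6].Clc1cccc(C[C:7]#[CH:3])c1>>Clc1cccc(C[c:7]2[nH:6][n:8][cH:5][cH:3]2)c1`. Read the left side slowly. In one partner, `[CH:5]#[N+:8][NH-:6]`, three heavy atoms make a chain. C5 carries one hydrogen and is triple-bonded to N8. N8 bears the formal positive charge, and N6 bears the formal negative charge and one hydrogen. Now take the other partner, `Clc1cccc(C[C:7]#[CH:3])c1`. Its triple bond joins C3 and C7. C3 carries a hydrogen, and C7 carries a methylene group that leads to a benzene ring with a chlorine atom in the meta position.

Turn to the right side of the arrow. You can trace a ring there: C7, N6, N8, C5, C3 and back to C7. Count them with me: that makes five ring atoms. The methylene group stays on C7, and N6 keeps its hydrogen. The formal charges of the chain are gone in the structure as drawn. Two bonds form, C5-C3 and N6-C7.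

The step drawn here, read from left to right, is a 1,3-dipolar cycloaddition of a nitrile imine to an alkyne.

You need two conventions for the rest of the walk. For the energies, unless the sentence names something else, read every energy as electronic energy at B3LYP-D3(BJ)/def2-SVP in the gas phase and every barrier as measured from the complex of the two partners. For the bonds, bond orders are Wiberg bond orders in the IAO basis.

Now let us walk the path. Where does the transition state lie? The transition state comes at 20% of the stretch of the path in which the bonds change. At that saddle point the reacting atoms form a ring of five atoms. Put your finger on the pair C5 and C3 and on the pair N6 and C7: 20% of the way along the stretch of the path in which the bonds change, the electronic energy at B3LYP-D3(BJ)/def2-SVP in the gas phase lies 10.4 kcal/mol above the complex of the two partners; C5-C3 measures 2.30 Å (bond order 0.25), N6-C7 measures 2.45 Å (0.18).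

How high is the barrier? The calculation gives a barrier that comes to 10.4 kcal/mol above the complex of the two partners, in electronic energy at B3LYP-D3(BJ)/def2-SVP in the gas phase. Beside it stands a barrier that comes to 12.1 kcal/mol above the complex of the two partners, in electronic energy at ωB97M-V/def2-TZVP//B3LYP-D3(BJ)/def2-SVP in the gas phase.

Is this transition state early or late? Early or late is judged here by the bond orders: on average the two forming bonds have come 16% of their way at the transition state (early under 40%, late over 60%), which makes it early; the place on the way, in per cent of the stretch, is a second measure. In this calculation, the path runs in one stage.

Stay with the same two pairs of atoms, C5 with C3 and N6 with C7. Where do they stand near the close of the stretch? 99% of the way along the stretch of the path in which the bonds change, the electronic energy at B3LYP-D3(BJ)/def2-SVP in the gas phase lies 96.4 kcal/mol below the complex of the two partners; C5-C3 measures 1.45 Å (bond order 1.27), N6-C7 measures 1.46 Å (1.17). From the point at 99% of that stretch the energy has 8.8 kcal/mol yet to fall to the minimum at the product end of the path. The step comes out with a reaction energy of -105.2 kcal/mol between the minima at the two ends of the path, in electronic energy at B3LYP-D3(BJ)/def2-SVP in the gas phase.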